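Student: How close can somebody come to the transition state of this cycloaddition who looks at nothing but the drawn structures?

Let us begin with what the forecaster could see, and what not. It had the two drawn reactants, the drawn product, the list of bonds that change, the method and the medium. It had no energy, no length and no bond order from the calculation. To fix the names, partner A is `Cl[c:6]1[cH:9][cH:3][cH:5]o1`, which bears C3, C5, C6 and C9, and partner B is `CO/[CH:4]=[CH:8]/C#N`, which bears C4 and C8. As drawn, the whole step is `Cl[c:6]1o[cH:5][cH:3][cH:9]1.CO/[CH:4]=[CH:8]/C#N>>CO[C@H:4]1[C@@H:5]2O[C@@:6](Cl)([CH:9]=[CH:3]2)[C@@H:8]1C#N`. Partner A is a five-membered ring with one oxygen atom, and C6 in it bears the chlorine atom. In partner B the methoxy group stands on C4 and the cyano group on C8. C6-C8 forms and C5-C4 forms. At the saddle point the reacting atoms make a ring of six atoms, in the exo arrangement.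

Now the reasoning from the structures alone. The forecaster reasoned that the ring of partner A would have to give up its stabilisation, and that the reaction should therefore release hardly any energy. It also thought that the methoxy group would dampen what the cyano group does for the double bond of partner B, so that the barrier should go up further. On the two new bonds, the forecaster argued that the methoxy group would push electron density toward C8, and that C4 should be the electrophilic end. It expected C5 to be the more nucleophilic end of partner A, and it thought that C6 would be tempered by the chlorine atom. The forecaster concluded that C5-C4 should be the shorter of the two contacts at the saddle point, and that C6-C8 should be the longer. From the energy balance it had assumed, the forecaster judged that the saddle point would lie neither near the reactants nor near the product.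

We turn to the calculation, geometry before energy. The optimised saddle point has C6-C8 at 2.36 Å at the transition state. For this contact, the forecast of 2.45 Å for C6-C8 is 0.09 Å longer than the calculated value and counts as a hit. The other new bond appears as C5-C4 at 1.88 Å. The forecast of 2.15 Å for C5-C4 is 0.27 Å longer than the calculated value.

Lengths tell one part of how far a bond has come, and bond orders tell another. A word on definitions is needed here: bond orders are Wiberg bond orders in the IAO basis and charges are IAO charges, at B3LYP-D3(BJ)/def2-SVP. By that measure, C5-C4 has covered 62% of the way to its product bond order at the transition state, and C6-C8 has covered 33% of the way to its product bond order. Over both bonds, the two forming bonds have made 48% of their change in bond order on average. As to where the saddle point lies along the path, the blind forecast that the transition state would be central holds: the transition state is central.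

The height of the barrier remains. The convention is this: barriers are counted from the separated molecules; unless something else is named they are given in electronic energy with zero-point energy, in the gas phase, at ωB97X-D/def2-TZVP//B3LYP-D3(BJ)/def2-SVP. The climb from the two partners to the saddle point comes out as a 31.6 kcal/mol barrier in electronic energy with zero-point energy above the separated molecules at ωB97X-D/def2-TZVP//B3LYP-D3(BJ)/def2-SVP in the gas phase. Set against that number, the blind forecast of 23.0 kcal/mol for the barrier in electronic energy with zero-point energy above the separated molecules at ωB97X-D/def2-TZVP//B3LYP-D3(BJ)/def2-SVP in the gas phase lies 8.6 kcal/mol under the calculated value.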